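`CC(C)(C)[c:3]1[n:9][n:1](C)[c:7](=O)[o:4]1`

A tert-butyl group sits on C3, a methyl group sits on N1, and a carbonyl oxygen outside the ring sits on C7, in the reaction `CC(C)(C)[c:3]1[n:9][n:1](C)[c:7](=O)[o:4]1>>CC(C)(C)[C:3]#[N+:9][N-:1]C.O=[C:7]=[O:4]`. The step drawn here, read from left to right, is a loss of carbon dioxide from a 1,3,4-oxadiazol-2(3H)-one to a nitrile imine.

What is the reactant? It is `C[n:1]1[n:9][c:3](C(C)(C)C)[o:4][c:7]1=O`, a five-membered ring with its two nitrogens side by side. The ring closes through C3, N9, N1, C7 and O4, and O4 is bonded to C3. As drawn, C3 and N9 share a double bond. N1 has three single bonds: to N9, to C7 and to the methyl carbon. C7 is bonded to N1 and O4 and bears the carbonyl oxygen.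

Which bonds break? Two of them: C3-O4 and N1-C7. They are separated in the ring by C7-O4 on one side and by the chain through N9 on the other, so the ring divides into two units. One unit holds C3, N9 and N1. The other holds C7, O4 and the carbonyl oxygen. No bond forms between atoms that were apart in the reactant.

What happens to the groups? The bonds to the tert-butyl group and to the methyl group stay in place as drawn, and neither group is among the bonds that change.

What is new in the products? No ring remains in either of them. In `O=[C:7]=[O:4]`, C7-O4 rises to a double bond, and C7 bears two doubly bonded oxygens. In `C[N-:1][N+:9]#[C:3]C(C)(C)C`, C3-N9 rises to a triple bond, N9 carries a formal positive charge, and N1 carries a formal negative charge beside its methyl group.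

B3LYP-D3(BJ)/def2-SVP, gas phase, for energies, geometries and harmonic frequencies alike; in this class one molecule passes through the saddle point, and both barriers count from the reactant at its lowest located minimum. Vibrations keep half a quantum each even at absolute zero: the zero-point energy; its change on the way to the saddle point goes into the barrier. In electronic energy 53.4 kcal/mol, with zero-point energy 50.3 kcal/mol: this reaction's correction comes to -3.1 kcal/mol. In the 83 reactions counted for this class the median correction is -3.3 kcal/mol, four in five from -3.6 kcal/mol to -3.0 kcal/mol. What to try on a further reaction of the class: take off 3.3 kcal/mol, allow a margin of 0.3 kcal/mol; at least four cases in five stayed inside that. 53.4 kcal/mol less 3.3 kcal/mol leaves 50.1 kcal/mol; computed: 50.3 kcal/mol; the gap, 0.2 kcal/mol, lies inside the margin.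

How often such an estimate holds was counted on some computed cases of the class; for further cases it may hold less often.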